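`C=C[C:8]#[N+:3][O-:9].C[C:6]1=[CH:7]C1`

Let us take this case slowly, and begin with the bonds. Two bonds have to be made: C8-C6 forms and O9-C7 forms. No bond between the reacting atoms is lost outright. Look at the two molecules to see what that means. The first is `C=C[C:8]#[N+:3][O-:9]`, where C8 carries a vinyl group and is drawn with a triple bond to N3, and N3 bears a positive formal charge next to the negative O9. The second is `C[C:6]1=[CH:7]C1`, a ring of three carbons with a double bond between C6 and C7, and a methyl group on C6. The product is `C=C[C:8]1=[N:3][O:9][C@@H:7]2C[C@:6]12C`.

What do the drawings tell you about the remaining bonds? C8-N3 drops to a double bond, and C6-C7 drops to a single bond. The atoms C8, N3, O9, C7 and C6 end up in a new ring of five, which shares the C6 and C7 edge with the three-membered ring. The reacting atoms form a ring of five atoms at the transition state as well. Notice which end meets which: C8 goes to the carbon that holds the methyl group, and O9 goes to the carbon that holds a hydrogen.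

That leaves questions the drawings cannot answer. How high is the barrier? Where on the path does the transition state lie? Do the bond changes come in one stage or in several? And where do the two new bonds stand at given points of the path?

Two conventions are needed before you walk the path. On the bonds, bond orders are Wiberg bond orders in the IAO basis. On the energies, energies are given in electronic energy at B3LYP-D3(BJ)/def2-SVP in the gas phase, unless something else is named, and a barrier is counted from the complex of the two partners.

Now start at the reactant end and keep your eyes on the two gaps, carbon to carbon and oxygen to carbon. The calculation finds that at 1% of the stretch of the path in which the bonds change the electronic energy at B3LYP-D3(BJ)/def2-SVP in the gas phase is 8.7 kcal/mol above the complex of the two partners, with C8-C6 at 2.62 Å (bond order 0.05), O9-C7 at 2.57 Å (0.05).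

Where is the top of the climb? In the computed path, the transition state lies at 25% of the stretch of the path in which the bonds change. What kind of transition state is that? Judged by how far the bond changes have come, the transition state is early. And how high is it? The saddle point stands for a barrier of 13.6 kcal/mol in electronic energy above the complex of the two partners at B3LYP-D3(BJ)/def2-SVP in the gas phase. A single-point energy on the same geometry yields a barrier of 16.6 kcal/mol in electronic energy above the complex of the two partners at ωB97M-V/def2-TZVP//B3LYP-D3(BJ)/def2-SVP in the gas phase.

Next comes the matter of stages. Is there a pause on the way, with one bond made and the other still open? Along the path the bonds change in one stage.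

You can also ask for each new bond where its change reaches the midpoint. For the carbon-carbon bond, C8-C6 is half changed at 42% of the stretch of the path in which the bonds change. For the carbon-oxygen bond, O9-C7 is half changed at 52% of that stretch.

Finally, go on past the saddle point toward the product side, and look once more at the same two distances, at their bond orders, and at the energy relative to the starting complex. There you find that at 77% of the stretch of the path in which the bonds change the electronic energy at B3LYP-D3(BJ)/def2-SVP in the gas phase is 26.8 kcal/mol below the complex of the two partners, with C8-C6 at 1.67 Å (bond order 0.90), O9-C7 at 1.86 Å (0.72).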